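Which bonds have to be made and broken in `C[C:9](C)=[S+:2][O-:7].CC[C:6]#[C:8]C(=O)OC>>CC[C:6]1=[C:8](C(=O)OC)[C:9](C)(C)[S:2][O:7]1`, and what sits at the reacting atoms? As drawn, from left to right, this step is a 1,3-dipolar cycloaddition of a sulfine (a thiocarbonyl oxide) to an alkyne.

C9-C8 and O7-C6 are the two bonds to be made; neither exists on the left-hand side. No atom leaves its partner, and no bond is broken outright. C9-S2, a double bond in the sulfine, drops to a single bond. C8-C6 is a triple bond in the alkyne and a double bond in the product.

The sulfine `C[C:9](C)=[S+:2][O-:7]` has C9 as its carbon end. This atom carries two methyl groups and is joined to S2, which bears a formal positive charge, and S2 is joined to O7, which bears a formal negative charge. The alkyne `CC[C:6]#[C:8]C(=O)OC` is an open chain in which C6 carries an ethyl group and C8 carries a methyl ester group. The new bonds pair O7 with the ethyl-bearing C6 and C9 with the ester-bearing C8. The product `CC[C:6]1=[C:8](C(=O)OC)[C:9](C)(C)[S:2][O:7]1` is a neutral molecule with a ring of five atoms: O7, C6, C8, C9 and S2. In this ring, S2 and O7 carry no formal charge.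

Reaction energies are differences between the separate, relaxed molecules of the two sides; all energies are electronic energies in the gas phase; both levels are run on one set of geometries, from B3LYP-D3(BJ)/def2-SVP. The reaction energy of this step is -68.3 kcal/mol at B3LYP-D3(BJ)/def2-SVP, -47.6 kcal/mol at B3LYP-D3(BJ)/def2-TZVP; that is a shift of +20.7 kcal/mol. Within the class, over 679 counted steps, the shift has its median at +19.0 kcal/mol; +17.7 kcal/mol to +20.7 kcal/mol holds eight of ten; this step is among those counted and lies at the upper end of that span. For a further step of this class, add 19.0 kcal/mol to its reaction energy at B3LYP-D3(BJ)/def2-SVP to estimate the one at B3LYP-D3(BJ)/def2-TZVP, allowing 1.7 kcal/mol, as far as that span reaches from the median; it is the shift's spread that the margin measures: how near either level comes to the true value is another matter. Applied to this step, the rule turns -68.3 kcal/mol into -49.3 kcal/mol (plus 19.0 kcal/mol), against -47.6 kcal/mol at B3LYP-D3(BJ)/def2-TZVP, a gap of 1.7 kcal/mol, inside the margin.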